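One bond has to be made in `N#C[C:3](=[CH2:2])[CH-:1][N+:7]#[C:8]c1ccc(F)cc1>>N#C[C:3]1=[CH:1][N:7]=[C:8](c2ccc(F)cc2)[CH2:2]1`, C8-C2, and no bond is drawn as breaking. The other drawn changes lie in bonds that are present on both sides. C8-N7 is drawn triple on the left and double on the right. C1-C3 rises to a double bond, and C3-C2 drops to a single bond. C1-N7 is drawn single on both sides.

The atoms C2, C3, C1, N7 and C8 make up an open chain, and the new bond joins its two ends. C2 is an unsubstituted methylene end. C3 carries the cyano group. C1 bears one hydrogen and the formal negative charge, N7 bears the formal positive charge, and C8 carries the fluorophenyl ring. The product `N#CC1=CN=C(c2ccc(F)cc2)C1` contains a five-membered ring with one nitrogen in it.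

The step drawn here, read from left to right, is a 1,5-electrocyclisation of a C-vinyl nitrile ylide.

How far apart are C8 and C2 at the top of the path, and how much of the new bond exists there? Do the bonds along the chain keep pace with it? What becomes of C1-N7, which the drawing leaves unchanged? And which way does charge move between the two ends of the new bond?

Bond orders are Wiberg bond orders in the IAO basis and charges are IAO charges, at B3LYP-D3(BJ)/def2-SVP. The transition state has C8-C2 measuring 2.46 Å at the transition state, with a C8-C2 bond order of 0.32. C8-C2 stands at 24% of its change in bond order. The saddle point is early.

Along the carbon side of the chain, the transition state has a C3-C2 bond order of 1.50 at the transition state and a C1-C3 bond order of 1.27. On the nitrogen side, the optimised structure shows a C8-N7 bond order of 1.86 and a C1-N7 bond order of 1.42.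

Now the two ends of the forming bond. For C8 the calculation has a charge of -0.02 e on C8 at the reactant end of the path, then a charge of 0.05 e on C8 at the transition state. For C2 it has a charge of -0.28 e on C2 at the reactant end of the path, then a charge of -0.31 e on C2 at the transition state.

Is there any intermediate on the way to the ring? The path runs in one stage.

How high is the climb to this transition state? Unless the sentence names something else, read every energy as electronic energy at ωB97M-V/def2-TZVP on geometries from B3LYP-D3(BJ)/def2-SVP in the gas phase and every barrier as measured from the minimum at the reactant end of the path. The climb comes out as a barrier of 8.5 kcal/mol at ωB97M-V/def2-TZVP//B3LYP-D3(BJ)/def2-SVP in the gas phase, in electronic energy, above the minimum at the reactant end of the path.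

In the ring, the new bond has settled, with C8-C2 measuring 1.51 Å at the product end of the path. And where does the step end? The path closes with a -53.0 kcal/mol reaction energy at ωB97M-V/def2-TZVP//B3LYP-D3(BJ)/def2-SVP in the gas phase, in electronic energy, between the minima at the two ends of the path.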